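Start from the drawing, and from what hangs on the reacting atoms: `C[C:8]([O:5][CH2:3][C:2](c1cccc([N+](=O)[O-])c1)=[CH2:9])=[S:1]>>C[C:8](=[O:5])[S:1][CH2:9][C:2](c1cccc([N+](=O)[O-])c1)=[CH2:3]`.

As drawn, from left to right, this step is a concerted [3,3] rearrangement of an O-allylic thiono compound to the S-allylic thiolo compound.

In the reactant, C8 carries a methyl group, is double-bonded to S1 and has a single bond to O5. O5 is bonded to C3, a methylene carbon. C3 is joined to C2, which carries an aryl group: a benzene ring with a nitro group meta to the point of attachment. C2 is double-bonded to C9, a methylene end. The nitrogen of the nitro group is drawn with a formal plus charge and one of its oxygens with a formal minus, and the molecule as a whole is neutral.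

The reacting atoms are S1, C8, O5, C3, C2 and C9, strung in that order as a chain of six, with S1 at one end and C9 at the other. At the saddle point they form a ring of six atoms in the chair shape, lying roughly as in the chair form of cyclohexane, not as in its boat form.

Between the two chain ends, S1-C9 forms, and in the middle of the chain O5-C3 breaks. On the heteroatom side, C8-O5 rises to a double bond and S1-C8 drops to a single bond. On the carbon side, C3-C2 rises to a double bond and C2-C9 drops to a single bond.

New in the product: C8 now bears O5 as a doubly bonded oxygen, S1 now bears the methylene carbon C9, and C3 is now the methylene end.

Measured from the reactant at its lowest located minimum, the two barriers share one level, B3LYP-D3(BJ)/def2-SVP, which also gave geometries and harmonic frequencies; the gas counts as ideal, 1 atm, 298.15 K; in this class one molecule passes through the saddle point.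

To the electronic barrier are added the changes in zero-point energy and thermal enthalpy and the entropy term, which is minus the temperature times the change in entropy.

This step's barrier goes from 28.7 kcal/mol in electronic energy to 27.5 kcal/mol in free energy: by -1.2 kcal/mol.

Over 236 counted steps of the class: a median correction of -0.9 kcal/mol, -1.6 kcal/mol to -0.1 kcal/mol for four in five; this step's correction lies inside that range.

With 0.9 kcal/mol taken off, the electronic barrier met the barrier in free energy within 0.8 kcal/mol in at least four of five counted steps; the same serves for a further step of the class.

Checked on this step itself: 27.8 kcal/mol from the rule, 27.5 kcal/mol from the calculation, a distance of 0.3 kcal/mol, inside the margin.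

How often such an estimate holds was counted on some computed cases of the class; for further cases it may hold less often.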